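Which bonds have to be made, and which have to change, in `CO/[CH:1]=[CH:7]/[CH:4]=[CH2:9].O=[N+]([O-])[C:3]1=[CH:2]CCC1>>CO[C@H:1]1[CH:7]=[CH:4][CH2:9][C@@H:2]2CCC[C@:3]12[N+](=O)[O-]`? C9-C2 forms, and C1-C3 forms. C7-C1 drops to a single bond, C9-C4 drops to a single bond, C2-C3 drops to a single bond, and C4-C7 rises to a double bond. The methoxy group stands on C1 and the nitro group on C3. These two carbons end up as neighbours in a new six-membered ring, fused to the five-membered ring of the nitro compound.

As drawn, from left to right, this step is a Diels-Alder reaction. The group on the reacting carbon of the ring sits under the diene's two inner atoms, and the ring that holds the reacting double bond points away from them.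

At the saddle point the reacting atoms form a ring of six atoms. That saddle point and the minima on both sides were optimised at B3LYP-D3(BJ)/def2-SVP, and every other level named here is a single point on those geometries. Two questions are open: how high is the barrier, and how far does its value differ from level to level?

Start with the level of the geometries. Unless something else is named, barriers are counted from the separated molecules and given in electronic energy, in the gas phase, at B3LYP-D3(BJ)/def2-SVP. The calculation places the step at a 3.7 kcal/mol barrier at B3LYP-D3(BJ)/def2-SVP in the gas phase, in electronic energy, above the separated molecules. Its two sides are separated by a reaction energy of -39.5 kcal/mol at B3LYP-D3(BJ)/def2-SVP in the gas phase, in electronic energy, between the separate, relaxed molecules of the two sides.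

What part does the dispersion term play in that barrier? At B3LYP-D3(BJ)/def2-SVP, in electronic energy, the D3(BJ) dispersion term lowers the barrier, counted from the separated molecules, by 12.7 kcal/mol.

What remains on the same basis set once that term is left out? This level carries a 16.4 kcal/mol barrier at B3LYP/def2-SVP//B3LYP-D3(BJ)/def2-SVP in the gas phase, in electronic energy, above the separated molecules. Beside it stands a reaction energy of -27.6 kcal/mol at B3LYP/def2-SVP//B3LYP-D3(BJ)/def2-SVP in the gas phase, in electronic energy, between the separate, relaxed molecules of the two sides.

And with a second basis set, the dispersion term still left out? The step then shows a 16.6 kcal/mol barrier at B3LYP/6-31G(d)//B3LYP-D3(BJ)/def2-SVP in the gas phase, in electronic energy, above the separated molecules. For the two sides, the calculation has a reaction energy of -26.4 kcal/mol at B3LYP/6-31G(d)//B3LYP-D3(BJ)/def2-SVP in the gas phase, in electronic energy, between the separate, relaxed molecules of the two sides. In electronic energy in the gas phase, the change from B3LYP-D3(BJ)/def2-SVP to B3LYP/6-31G(d)//B3LYP-D3(BJ)/def2-SVP raises the barrier, counted from the separated molecules, by 12.9 kcal/mol.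

Three other functionals remain, and the next question is what each of them gives for the same structures. The first brings an 8.1 kcal/mol barrier at M06-2X/6-311+G(d,p)//B3LYP-D3(BJ)/def2-SVP in the gas phase, in electronic energy, above the separated molecules. It comes with a reaction energy of -42.3 kcal/mol at M06-2X/6-311+G(d,p)//B3LYP-D3(BJ)/def2-SVP in the gas phase, in electronic energy, between the separate, relaxed molecules of the two sides. In electronic energy in the gas phase, the change from B3LYP-D3(BJ)/def2-SVP to M06-2X/6-311+G(d,p)//B3LYP-D3(BJ)/def2-SVP raises the barrier, counted from the separated molecules, by 4.4 kcal/mol.

What of the range-separated level on the triple-zeta basis set? Here the step has a 13.2 kcal/mol barrier at ωB97X-D/def2-TZVP//B3LYP-D3(BJ)/def2-SVP in the gas phase, in electronic energy, above the separated molecules. Its two sides show a reaction energy of -38.2 kcal/mol at ωB97X-D/def2-TZVP//B3LYP-D3(BJ)/def2-SVP in the gas phase, in electronic energy, between the separate, relaxed molecules of the two sides. In electronic energy in the gas phase, the change from B3LYP-D3(BJ)/def2-SVP to ωB97X-D/def2-TZVP//B3LYP-D3(BJ)/def2-SVP raises the barrier, counted from the separated molecules, by 9.5 kcal/mol.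

One level is left, on the basis set of the geometries and with a dispersion term of its own. It assigns the step a 2.7 kcal/mol barrier at PBE0-D3(BJ)/def2-SVP//B3LYP-D3(BJ)/def2-SVP in the gas phase, in electronic energy, above the separated molecules. Its last entry for the two sides is a reaction energy of -48.5 kcal/mol at PBE0-D3(BJ)/def2-SVP//B3LYP-D3(BJ)/def2-SVP in the gas phase, in electronic energy, between the separate, relaxed molecules of the two sides.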